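At the reactant end of the path lies one molecule, `C[S@:2](=[O:4])[CH:8]1CCC(C#N)(C#N)C[CH2:3]1`. Its six-membered carbon ring carries two cyano groups on one ring carbon. C8 bears the sulfur atom S2, which holds a methyl group and the oxygen O4. C3 is the ring neighbour of C8 and bears the hydrogen H3. C3 also carries a second hydrogen, and C8 carries one. One methylene group stands between C3 and the carbon with the cyano groups, and two methylene groups stand between C8 and that same carbon.

The step as drawn runs `C[S@:2](=[O:4])[CH:8]1CCC(C#N)(C#N)C[CH2:3]1>>C[S:2][OH:4].N#CC1(C#N)CC[CH:8]=[CH:3]C1`. The step drawn here, read from left to right, is a sulfoxide syn elimination. By the drawing, one bond forms and two break. H3-O4 forms. H3-C3 and C8-S2 break. C3-C8 rises to a double bond. The ring keeps its six members and both cyano groups, and C3 and C8 each carry one hydrogen on the right of the arrow. The other molecule on that side holds the methyl group, S2, O4 and H3 in one chain. S2 and O4 stay joined, drawn double on the left and single on the right.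

From here on the account turns to computed energies and bonds. Unless something else is named, barriers are counted from the minimum at the reactant end of the path and given in electronic energy, in the gas phase, at B3LYP-D3(BJ)/def2-SVP, and the bond orders are of Wiberg's kind, in the IAO basis and the charges are IAO charges. How long are H3-O4, H3-C3 and C8-S2 at the opening of the stretch in which the bonds change, and how much energy has gone in there? Once 1% of the stretch of the path in which the bonds change lies behind, the electronic energy at B3LYP-D3(BJ)/def2-SVP in the gas phase has come to 5.4 kcal/mol above the minimum at the reactant end of the path; H3-O4 measures 2.12 Å (bond order 0.03), H3-C3 measures 1.10 Å (0.90), C8-S2 measures 1.98 Å (0.78).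

Attention stays on H3 and on S2. What do H3-O4, H3-C3 and C8-S2 show further along the stretch, and what has the energy reached by then? Once 50% of that stretch lies behind, the energy has come to 24.6 kcal/mol; H3-O4 measures 1.42 Å (bond order 0.27), H3-C3 measures 1.21 Å (0.62), C8-S2 measures 2.40 Å (0.49). The point at 50% of that stretch is not the path's end: its energy stands 21.0 kcal/mol above the minimum at the product end of the path. The calculation finds a reaction energy of 3.6 kcal/mol between the minima at the two ends of the path, in electronic energy at B3LYP-D3(BJ)/def2-SVP in the gas phase.

Where does the transition state lie on this stretch? The transition state comes at 54% of the stretch of the path in which the bonds change. How far have the bond changes come at that point? Judged by how far the bond changes have come at the transition state, 51% on average (under 40% early, over 60% late), the transition state is central; the per cent of the stretch says where it lies on the way, which is another measure.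

The path has a single stage. How high is the top of the path? The climb comes out as a barrier that comes to 25.8 kcal/mol above the minimum at the reactant end of the path, in electronic energy at B3LYP-D3(BJ)/def2-SVP in the gas phase. Right beside it stands a barrier that comes to 36.5 kcal/mol above the minimum at the reactant end of the path, in electronic energy at ωB97M-V/def2-TZVP//B3LYP-D3(BJ)/def2-SVP in the gas phase. The def2-SVP basis is too small for the bonds of oxidised sulfur. On the same geometries the more reliable ωB97M-V/def2-TZVP gives this step a reaction energy of +12.0 kcal/mol.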